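Question: follow the ring below along its reaction path from the reactant end to the product end, and state the sequence in which its bonds change and the height of the barrier.

Answer: at the reactant end of the path stands the ring as drawn, `C[C:8]1(C)[CH2:7][N:2](c2ccc([N+](=O)[O-])cc2)[C:4]1=O`. The ring has four atoms: N2, C4, C8 and C7. N2 bears a nitrophenyl group, C4 bears the carbonyl oxygen, C8 bears two methyl groups, and C7 is a methylene carbon that joins C8 to N2. The step as drawn is `C[C:8]1(C)[CH2:7][N:2](c2ccc([N+](=O)[O-])cc2)[C:4]1=O>>C[C:8](C)=[CH2:7].O=[N+]([O-])c1ccc([N:2]=[C:4]=O)cc1`. As drawn, from left to right, this step is a [2+2] cycloreversion of a beta-lactam to an alkene and an isocyanate. Two ring bonds break in it, C8-C4 and C7-N2. C8-C7 rises to a double bond, which gives the alkene with its two methyl groups on C8. N2-C4 rises to a double bond, which gives the isocyanate with C4 still bearing its oxygen and N2 still bearing the nitrophenyl group. C8 and C7 end up in one fragment, N2 and C4 in the other.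

For the bonds along the way, by bond order is meant the Wiberg bond order in the IAO basis. For the profile, unless the sentence names something else, read every energy as electronic energy at B3LYP-D3(BJ)/def2-SVP in the gas phase and every barrier as measured from the minimum at the reactant end of the path.

Do C7-N2 and C8-C4 change together or one after the other? Along the path C7-N2 changes before C8-C4. At what place in the stretch does each of the two bonds reach the midpoint of its change? C7-N2 reaches half of its change at 48% of the stretch of the path in which the bonds change, and C8-C4 reaches half of its change at 65% of that stretch.

The bonds to watch are C7-N2 and C8-C4. The point at 4% of the stretch of the path in which the bonds change has an electronic energy at B3LYP-D3(BJ)/def2-SVP in the gas phase of 26.7 kcal/mol above the minimum at the reactant end of the path, with 1.53 Å for C8-C4 (bond order 0.90), 1.74 Å for C7-N2 (0.86).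

Where does the transition state lie? The transition state comes at 65% of the stretch of the path in which the bonds change. Which of C7-N2 and C8-C4 has come further at that point? At the transition state, C7-N2 is further along than C8-C4. How far have the two breaking bonds come on average? At the transition state the two breaking bonds stand, on average, at 65% of their change in bond order; under 40% counts as early and over 60% as late, so it is late; the per cent of the stretch measures something else, the place on the way.

How high does the transition state stand? The calculation gives the step a barrier that comes to 56.8 kcal/mol above the minimum at the reactant end of the path, in electronic energy at B3LYP-D3(BJ)/def2-SVP in the gas phase. Beside it the calculation also has a barrier that comes to 59.6 kcal/mol above the minimum at the reactant end of the path, in electronic energy at ωB97M-V/def2-TZVP//B3LYP-D3(BJ)/def2-SVP in the gas phase.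

The atoms to look at now are C8 and C4, then C7 and N2. The point at 97% of the stretch of the path in which the bonds change has an electronic energy at B3LYP-D3(BJ)/def2-SVP in the gas phase of 44.5 kcal/mol above the minimum at the reactant end of the path, with 2.30 Å for C8-C4 (bond order 0.10), 2.44 Å for C7-N2 (0.01).

The path goes on beyond the point at 97% of that stretch: the energy there is still 30.0 kcal/mol above the minimum at the product end of the path. The step has a reaction energy that comes to 14.5 kcal/mol between the minima at the two ends of the path, in electronic energy at B3LYP-D3(BJ)/def2-SVP in the gas phase.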